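Notes on this one, for later. The structures: `CCC[C@@H:6]([CH2:4]C)[O:1][C:7](SC)=[S:5]>>CCC/[CH:6]=[CH:4]/C.CS[C:7](=[O:1])[SH:5]`. The forecaster's first thought was that S5 would reach back across a ring of six atoms and would pluck H4 off C4, and that C6-O1 would break in the same event. As drawn, from left to right, this step is a Chugaev elimination.

Reading the drawing: O1 links C6 to C7, and C7 also carries S5 and the methylthio group. C6 bears the propyl group, and its neighbour C4 bears a methyl group. H4-S5 forms, while H4-C4 and C6-O1 break. As drawn, C4-C6 rises to a double bond, O1-C7 rises to a double bond and C7-S5 drops to a single bond. The products are the alkene `C/C=C/CCC` and `CSC(=O)S`.

The forecaster reasoned that a ring of six atoms would keep the angles comfortable. It argued that the propyl group on C6 should stabilise any positive character developing there during the stretch of C6-O1. It expected the alkyl substitution at C6 to bring the barrier down, and it guessed a figure from there. The forecaster pictured S5 as a soft and polarisable base with long bonds. It reasoned that H4 would not need to travel far before the bond to S5 was substantially made. The forecaster guessed the H4-S5 distance at the transition state from the large radius of sulfur and the length of the finished bond. It also guessed how far H4-C4 should be stretched at that point. The forecaster concluded that the transition state should sit near the midpoint of the path.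

Now to the calculation. Unless something else is named, barriers are counted from the reactant at its lowest located minimum and given in electronic energy, in the gas phase, at ωB97M-V/def2-TZVP//B3LYP-D3(BJ)/def2-SVP. The height of the pass comes out as a 41.3 kcal/mol barrier at ωB97M-V/def2-TZVP//B3LYP-D3(BJ)/def2-SVP in the gas phase, in electronic energy, above the reactant at its lowest located minimum. The blind forecast of 36.0 kcal/mol for the barrier in electronic energy above the reactant at its lowest located minimum at ωB97M-V/def2-TZVP//B3LYP-D3(BJ)/def2-SVP in the gas phase lies 5.3 kcal/mol under the calculated value. For the balance of the step, the calculation reports a reaction energy of 13.5 kcal/mol at ωB97M-V/def2-TZVP//B3LYP-D3(BJ)/def2-SVP in the gas phase, in electronic energy, between the separate, relaxed molecules of the two sides.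

Now the geometry, bond by bond. The path starts with H4-C4 measuring 1.10 Å at the reactant end of the path and reaches H4-C4 measuring 1.22 Å at the transition state. The forecast of 1.36 Å for H4-C4 is 0.14 Å longer than the calculated value. For the bond that forms, the path finishes with H4-S5 measuring 1.35 Å at the product end of the path and passes through H4-S5 measuring 1.86 Å at the transition state. The forecast of 1.68 Å for H4-S5 is 0.18 Å shorter than the calculated value. The carbon-oxygen bond that breaks goes from C6-O1 measuring 1.46 Å at the reactant end of the path to C6-O1 measuring 2.14 Å at the transition state.

By bond order is meant the Wiberg bond order in the IAO basis, by charge the IAO charge, at B3LYP-D3(BJ)/def2-SVP. The saddle point shows a bond order of 0.28 for H4-S5 at the transition state, a bond order of 0.61 for H4-C4 and a bond order of 0.26 for C6-O1. The other bonds of the ring show a bond order of 1.30 for C4-C6, a bond order of 1.53 for O1-C7 and a bond order of 1.29 for C7-S5. The oxygen of the ring carries -0.31 e on O1 at the reactant end of the path and then -0.44 e on O1 at the transition state. For the sequence, along the path C6-O1 changes before H4-C4, and along the path H4-S5 lags behind C6-O1. Along the path the bonds change in one stage. On progress, H4-S5 has made 28% of its change in bond order at the transition state, and H4-C4 has made 35% of its change in bond order. C6-O1 has made 70% of its change in bond order. The three forming and breaking bonds have made 44% of their change in bond order on average. The blind forecast that the transition state would be central holds: this is a central transition state.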